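`CC[N:2]=[N+:9]=[N-:6].COC(=O)CC[C:8]#[CH:1]>>CC[n:2]1[n:9][n:6][cH:1][c:8]1CCC(=O)OC`

`CC[N:2]=[N+:9]=[N-:6].CCCC[C:8]#[CH:1]>>CCCC[c:8]1[n:2](CC)[n:9][n:6][cH:1]1`

The two reactions drawn here belong to one class: read from left to right, each is a 1,3-dipolar cycloaddition of an azide to an alkyne.

In the (methoxycarbonyl)methyl member and the propyl member alike, the azide is the same molecule: an ethyl group stands on N2, and the nitrogen chain runs N2, N9, N6, with a positive formal charge on N9 and a negative one on N6. The alkyne in each member is terminal: C1 carries a hydrogen, and C8 carries a methylene group. In both reactions N2-C8 forms and N6-C1 forms, and no bond is drawn as breaking. These two new bonds join N2, N9, N6, C1 and C8 into a ring. C8-C1, a triple bond in the alkyne, ends as a bond of that ring. The one group that differs stands on the methylene attached to C8, one atom away from that reacting carbon. In the (methoxycarbonyl)methyl member it is a second methylene that ends in a methyl ester; in the propyl member it is an unbranched chain of three carbons. Each product is a triazole, a ring of three nitrogens and two carbons, with the ethyl group on N2, the hydrogen on C1 and the member's chain on C8.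

The geometries come from B3LYP-D3(BJ)/def2-SVP for both levels; for either member a barrier is the height above the separated molecules; two barriers that lie 1.0 kcal/mol or less apart count as too close to call; the numbers compared are electronic energies in the gas phase.

The barriers at B3LYP-D3(BJ)/def2-SVP are 12.6 kcal/mol for the (methoxycarbonyl)methyl member and 14.3 kcal/mol for the propyl member; between the two lies a gap of 1.7 kcal/mol, the (methoxycarbonyl)methyl member being the lower.

At B3LYP-D3(BJ)/def2-TZVP the calculation gives 17.3 kcal/mol for the (methoxycarbonyl)methyl member and 18.0 kcal/mol for the propyl member; with 0.7 kcal/mol between the two, the barriers are too close to call.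

The barriers move by +4.7 kcal/mol for the (methoxycarbonyl)methyl member and by +3.7 kcal/mol for the propyl member between B3LYP-D3(BJ)/def2-SVP and B3LYP-D3(BJ)/def2-TZVP: the gap (the propyl member's barrier less the (methoxycarbonyl)methyl member's) goes from +1.7 kcal/mol to +0.7 kcal/mol and so moves by 1.0 kcal/mol.

Taking the counted pairs of the class together, 420 pairs of 327 reactions, 3.9 kcal/mol is the median size of a barrier's move and 0.3 kcal/mol that of a gap's; eight of ten gaps move by 0.7 kcal/mol or less; where the gap is called at B3LYP-D3(BJ)/def2-SVP, in 226 pairs, the order holds at B3LYP-D3(BJ)/def2-TZVP in 183, turns in 1 and is too close to call in 42; the count takes in this pair too.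

As for a further pair of this class, the gap at B3LYP-D3(BJ)/def2-SVP carries over to B3LYP-D3(BJ)/def2-TZVP as it is, within 0.7 kcal/mol in eight cases of ten; a barrier by itself moves by 3.9 kcal/mol in the median, at least twice as far as a gap (0.3 kcal/mol); how true either level is lies outside these numbers.

Here the gap moves by 1.0 kcal/mol, which is beyond the allowance of 0.7 kcal/mol; the order of the two is called at B3LYP-D3(BJ)/def2-SVP and too close to call at B3LYP-D3(BJ)/def2-TZVP.

How often such an estimate holds was counted on some computed cases of the class; for further cases it may hold less often.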